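Note to self: start with what hangs on the reacting atoms in `[CH:5]#[N+:7][CH2-:4].CC/[CH:1]=[CH:2]/C=O>>CC[C@@H:1]1[CH2:4][N:7]=[CH:5][C@H:2]1C=O`. The step drawn here, read from left to right, is a 1,3-dipolar cycloaddition of a nitrile ylide to an alkene.

The ylide `[CH:5]#[N+:7][CH2-:4]` is a chain of three heavy atoms, C5, N7 and C4, with nothing on it beyond hydrogen. C5 bears one hydrogen and is joined by a triple bond to N7, which carries the formal positive charge. C4 bears two hydrogens and the formal negative charge, and is joined to N7 by a single bond.

The alkene `CC/[CH:1]=[CH:2]/C=O` has different groups on the two carbons of its double bond. C1 bears one hydrogen and an ethyl group. C2 bears one hydrogen and a formyl group, so the carbonyl carbon stands directly next to C2. The ethyl and formyl groups are drawn trans across the double bond.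

Two new carbon-carbon bonds are needed, and the labels say which ends pair up. C5-C2 forms between the ylide carbon with one hydrogen and the alkene carbon with the formyl group. C4-C1 forms between the methylene end of the ylide and the alkene carbon with the ethyl group. C2-C1 drops to a single bond. The ethyl and formyl groups take part in none of these changes and stay as drawn.

The product `CC[C@@H:1]1[CH2:4][N:7]=[CH:5][C@H:2]1C=O` is a neutral five-membered ring closed by the two new bonds, with one nitrogen in it and a carbon-nitrogen double bond where the ylide had its triple bond. C1 and C2 are now stereocentres, with the ethyl and formyl groups as ring substituents.

B3LYP-D3(BJ)/def2-SVP for energies, geometries and harmonic frequencies alike, ideal gases at 298.15 K and 1 atm each; in this class two molecules meet at the saddle point, and barriers count from the separated molecules. Added here are the changes in zero-point energy and thermal enthalpy and the entropy term, which is minus the temperature times the change in entropy. The barrier goes from 2.8 kcal/mol in electronic energy to 15.8 kcal/mol in free energy: by +13.0 kcal/mol. Two molecules become one unit at the saddle point, so free motion turns into vibration: the entropy term alone comes to +12.2 kcal/mol. Over 104 counted reactions of the class: a median of +13.2 kcal/mol, +12.6 kcal/mol to +13.8 kcal/mol for four in five; here it lies inside that range. What to try on a further reaction of the class: add 13.2 kcal/mol, allow a margin of 0.6 kcal/mol; at least four cases in five stayed inside that. Here: 2.8 kcal/mol plus 13.2 kcal/mol makes 16.0 kcal/mol, against 15.8 kcal/mol computed: 0.2 kcal/mol apart, inside the margin.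

How often such an estimate holds was counted on some computed cases of the class; for further cases it may hold less often.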